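Which bonds change in this step, between which atoms, and how is its barrier to be read? In `C[CH:6](C)[CH2:7][C:8](N)=[N+:5]=[CH-:4]>>C[CH:6](C)/[CH:4]=[N:5]\[C:8](N)=[CH2:7]`, two methyl groups sit on C6, a methylene carbon, C7, stands next to it, and an amino group sits on C8. A carbon-carbon bond forms, a carbon-carbon bond breaks, a carbon-carbon single bond becomes a double bond and a carbon-nitrogen double bond becomes a single bond: this step and the other members of its class, steps that start from one molecule, taken from a public data set and computed anew, share this pattern of bonds. Membership goes by the changing bonds and by which of them share an atom, not by what else the molecule bears; the largest member has 9 non-hydrogen atoms.

The reactant is an open chain. C6 bears the two methyl groups and one hydrogen and is bonded to C7, which bears two hydrogens. C8 bears C7 and the amino group and is doubly bonded to N5. N5 carries a positive formal charge and is doubly bonded to C4, the chain end, which bears one hydrogen and a negative formal charge. C6 changes its partner from C7 to C4, the far end of the C7, C8, N5, C4 chain: C6-C7 breaks and C6-C4 forms. C8-C7 rises to a double bond and C8-N5 drops to a single bond. The formal charges at N5 and C4 are gone in the product, where C4 now bears C6 and one hydrogen, C7 is a methylene end doubly bonded to C8, and C8 holds the amino group and a single bond to N5.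

In this class one molecule passes through the saddle point; level, geometries and harmonic frequencies: B3LYP-D3(BJ)/def2-SVP, gas phase; both barriers count from the minimum at the reactant end of the path. Zero-point energy is what a molecule's vibrations keep at absolute zero; a barrier takes in its change from starting point to saddle point. In electronic energy the barrier is 59.0 kcal/mol, with zero-point energy 56.9 kcal/mol: this step's correction comes to -2.1 kcal/mol. The class is counted over 35 steps: their median correction is -2.0 kcal/mol, and four in five of them fall between -2.3 kcal/mol and -0.6 kcal/mol; the step told here lies inside that range. With 2.0 kcal/mol taken off, the electronic barrier met the barrier with zero-point energy within 1.4 kcal/mol in at least four of five counted steps; the same serves for a further step of the class. The rule's answer for this step is 57.0 kcal/mol, the calculated barrier 56.9 kcal/mol; they part by 0.1 kcal/mol: inside the margin.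

How often such an estimate holds was counted on some computed cases of the class; for further cases it may hold less often.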